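`C[Se@@:5]([CH2:4][C:9](c1ccc(Cl)cc1)=[CH2:1])=[O:7]>>C[Se:5][O:7][CH2:1][C:9](c1ccc(Cl)cc1)=[CH2:4]`

`C[Se@@:5]([CH2:4][C:9](c1ncco1)=[CH2:1])=[O:7]>>C[Se:5][O:7][CH2:1][C:9](c1ncco1)=[CH2:4]`

Taken from left to right as drawn, each of the two reactions is a [2,3]-sigmatropic rearrangement of an allylic sulfoxide or selenoxide (the Mislow-Evans type).

Single change between the two structures: the group on C9, a 4-chlorophenyl ring in the 4-chlorophenyl member and an oxazol-2-yl ring in the oxazol-2-yl member. Left-hand side of each reaction: the selenoxide, with Se5 bearing a methyl group, a double bond to O7 and a bond to the methylene carbon C4; C4 is joined to C9, and C9 carries a double bond to the terminal methylene carbon C1. Right-hand side: an open chain with the methyl group on Se5, then Se5 bonded to O7, O7 to C1, C1 to C9, and C9 doubly bonded to C4, now the terminal methylene carbon. The bond changes are the same in both members. New on the right: C1-O7 forms. Gone from the right: C4-Se5 breaks. Se5-O7 drops to a single bond, C1-C9 drops to a single bond, and C9-C4 rises to a double bond. The varied group sits on C9 on both sides: on an atom whose two carbon-carbon bonds change, and next to C1 and C4, the carbon ends of the bond that forms and the bond that breaks.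

Right-hand side less left-hand side, taken between the reactant and the product, each at its lowest located minimum: that is either member's reaction energy; the reaction energies compared are electronic ones, from the single level B3LYP-D3(BJ)/def2-SVP; structures are not part of the comparison: reactants and products are the gas-phase ones in both media; a difference of 1.0 kcal/mol or less is too close to call; above that, the lower reaction energy is the more negative or less positive one.

In the gas phase, -17.8 kcal/mol is computed as the reaction energy of the 4-chlorophenyl member, -16.6 kcal/mol as that of the oxazol-2-yl member; the two differ by 1.2 kcal/mol, with the 4-chlorophenyl member the lower.

For the reaction energy in a conductor-like polarizable continuum model of toluene the calculation returns -15.3 kcal/mol for the 4-chlorophenyl member and -14.3 kcal/mol for the oxazol-2-yl member; with a difference of 1.0 kcal/mol no lower member is named.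

The oxazol-2-yl member's reaction energy less the 4-chlorophenyl member's equals the energy of an exchange on paper, in which the oxazol-2-yl member's reaction runs forwards and the 4-chlorophenyl member's backwards.

The 4-chlorophenyl member's reaction energy shifts by +2.5 kcal/mol between the gas phase and the conductor-like model of toluene; the oxazol-2-yl member's shifts by +2.3 kcal/mol; the difference between the two changes by 0.2 kcal/mol, from +1.2 kcal/mol to +1.0 kcal/mol.

From 59 reactions of this class 66 pairs were formed and counted: a reaction energy shifts by 2.4 kcal/mol in the median, a difference by 0.2 kcal/mol (sizes only); eight in ten differences change by 0.5 kcal/mol at most; of 39 pairs with a lower member in the gas phase, that member is still the lower in the conductor-like model of toluene in 29, the other one in none, and the call is too close in 10; the pairs counted for the class include this pair.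

On a further pair from this class, take the difference as it stands in the gas phase and use that value in the conductor-like model of toluene: eight pairs out of ten stay within 0.5 kcal/mol; the ranking is kept in 29 of 39 ranked pairs; one reaction energy alone shifts by 2.4 kcal/mol in the median, at least double the 0.2 kcal/mol of a difference; whether the continuum model is right in itself, these counts do not say.

This pair: a change of 0.2 kcal/mol in the difference, within the 0.5 kcal/mol that covers eight pairs in ten; the ranking that can be given in the gas phase, with the 4-chlorophenyl member lower, is too close to call in the conductor-like model of toluene.

How often such an estimate holds was counted on some computed cases of the class; for further cases it may hold less often.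

The gas-phase reaction energies are better taken from ωB97M-V/def2-TZVP, which on the same geometries gives -13.7 kcal/mol for the 4-chlorophenyl member and -12.0 kcal/mol for the oxazol-2-yl member.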